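`C[c:3]1[n:2][n:8][n:9](-c2cccc(-c3ccccn3)c2)[n:1]1`

Look at what hangs on the ring before anything else. You have a five-membered ring of one carbon and four nitrogens. C3 carries a methyl group. N9 carries a benzene ring, and that ring bears, at its meta position, a pyridine ring joined through the carbon next to the pyridine nitrogen. N1 and N2 flank C3, while N1 and N8 flank N9, so N1 stands between the two substituted ring atoms. N1, N2 and N8 carry no substituent. Written out, the step is `C[c:3]1[n:2][n:8][n:9](-c2cccc(-c3ccccn3)c2)[n:1]1>>C[C:3]#[N+:1][N-:9]c1cccc(-c2ccccn2)c1.[N:2]#[N:8]`. The step drawn here, read from left to right, is a loss of dinitrogen from a 2,5-disubstituted tetrazole to a nitrile imine.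

Which bonds have to change? Walk round the ring from C3: N2, N8, N9, N1, and back to C3. Two ring bonds break, C3-N2 and N9-N8. That cuts the ring into two fragments: the pair N2 and N8, and the chain of C3, N1 and N9. Every bond that changes lies in the tetrazole ring, and the methyl group, the benzene ring and the pyridine ring stand outside these changes. Does any new connection appear? No: each pair of atoms bonded in the products is already bonded in the tetrazole.

What is new in the products, then? N2 and N8 leave as dinitrogen, with N8-N2 drawn as a triple bond. In the other product, C3 bears its methyl group and C3-N1 is drawn as a triple bond. N1 has a formal positive charge, and N9, bonded to N1 and to the benzene ring, has a formal negative charge.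

Both barriers are electronic energies in the gas phase, counted from the reactant at its lowest located minimum, on geometries from B3LYP-D3(BJ)/def2-SVP. At M06-2X/def2-TZVP this step's barrier is 45.7 kcal/mol, at ωB97M-V/def2-TZVP 47.0 kcal/mol: a move by +1.3 kcal/mol. Its class, 125 steps computed alike, has a median of +1.2 kcal/mol for that change, with eight of ten from +0.7 kcal/mol to +1.9 kcal/mol: this step lies inside that span. What to allow for on a next step of this class computed alike: 0.7 kcal/mol around the barrier at M06-2X/def2-TZVP with the class's median added, as in eight of ten or more of these steps. On this step itself 45.7 kcal/mol with the median added gives 46.9 kcal/mol, 0.1 kcal/mol from the 47.0 kcal/mol at ωB97M-V/def2-TZVP: within that allowance.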